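What did the forecaster have to go on, and what was withheld? It had the drawn reactant `C#CONC=C`, the drawn product `C#CC/C=[NH+]\[O-]`, and the labelled equation `C#[C:1][O:3][NH:7][CH:9]=[CH2:5]>>C#[C:1][CH2:5]/[CH:9]=[NH+:7]\[O-:3]`. It also had the list of bonds that change. It had no geometry, no energy and no frequency.

The drawings themselves say this. In the reactant C1 hangs on O3, O3 on N7, N7 on C9, and C9 carries a double bond to C5. In the product C1 is attached to C5. C5-C1 forms and O3-C1 breaks. C9-C5 drops to a single bond and N7-C9 rises to a double bond. The product carries a formal positive charge on N7 and a formal negative charge on O3. The reacting atoms C1, O3, N7, C9 and C5 close a ring of five atoms at the transition state.

From there the forecaster reasoned toward a barrier. It reasoned that the lone pair on N7 and the vinyl group would push electron density toward C5, and that the polarised bond from O3 to C1 would let C1 take up that density. The forecaster thought that a carbon with only two neighbours, tied to two partners at once in so small a ring, would find poor overlap. It therefore expected a barrier that costs real effort to cross, though one eased by the nitrogen and by the polarisation of the breaking bond. The forecaster expected the step to release energy, and it argued that this should pull the transition state toward the reactant side. The forecaster pictured the new carbon-carbon contact as still long there, and it pictured the carbon-oxygen bond as already considerably stretched. Weighing that stretching against the energy release, the forecaster judged that the transition state would be central.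

What has to be known before any of this can be tested? A genuine saddle point has to exist, and the optimised structure carries a single imaginary frequency of 538i cm-1. Which motion does that mode describe? Of the stretching of the two forming and breaking bonds in the imaginary mode, C5-C1 makes up 90%.

How close has C5 come to C1? The saddle point has C5-C1 at 1.84 Å at the transition state, and the same contact ends as C5-C1 at 1.46 Å at the product end of the path. On that distance, the blind forecast of 2.25 Å for C5-C1 at the transition state came out 0.41 Å too long.

How much has the bond to oxygen given way? It starts as O3-C1 at 1.31 Å at the reactant end of the path, and the saddle point has O3-C1 at 1.43 Å at the transition state. The forecast of 1.85 Å for O3-C1 came out 0.42 Å too long.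

Lengths are one yardstick; what do the bond orders say? A convention is needed: charges are IAO charges and bond orders are Wiberg bond orders in the IAO basis, at B3LYP-D3(BJ)/def2-SVP. By that count the calculation finds a bond order of 0.55 for C5-C1 at the transition state and a bond order of 0.92 for O3-C1. Set against the product values, C5-C1 has covered 51% of the way to its product bond order, while O3-C1 has covered 20% of the way to its product bond order. As for the sequence, along the path O3-C1 lags behind C5-C1, and the path runs in one stage. The two bonds of the chain that change their order show a bond order of 1.25 for N7-C9 at the transition state and a bond order of 1.38 for C9-C5. Averaged over the pair, the two forming and breaking bonds have made 36% of their change in bond order on average. Where along the path does the saddle point then stand? The blind forecast that the transition state would be central does not hold: the transition state is early.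

How high is the climb, and counted from where? The convention comes once: what follows is electronic energy at ωB97M-V/def2-TZVP on geometries from B3LYP-D3(BJ)/def2-SVP in the gas phase wherever nothing else is named, with each barrier counted from the minimum at the reactant end of the path. Between the two ends the computed path has a reaction energy of -19.9 kcal/mol in electronic energy between the minima at the two ends of the path at ωB97M-V/def2-TZVP//B3LYP-D3(BJ)/def2-SVP in the gas phase. The saddle point stands at a barrier in electronic energy above the minimum at the reactant end of the path at ωB97M-V/def2-TZVP//B3LYP-D3(BJ)/def2-SVP in the gas phase that comes to 37.8 kcal/mol. For this height, the blind forecast of 32.0 kcal/mol for the barrier in electronic energy above the minimum at the reactant end of the path at ωB97M-V/def2-TZVP//B3LYP-D3(BJ)/def2-SVP in the gas phase came out 5.8 kcal/mol too low.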